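What has to be known at the outset is which two molecules meet and where their frontier orbitals lie. The step in question is `Br[C:7]#[CH:6].C1CO[BH:8]O1>>Br[C:7](=[CH2:6])[B:8]1OCCO1`. Partner A is `[CH:6]#[C:7]Br`, which bears C6 and C7, and partner B is `[BH:8]1OCCO1`, which bears H8 and B8. The step drawn here, read from left to right, is a hydroboration of an alkyne by a free monomeric borane, boron and hydrogen adding to one side over four centres. One convention comes in here: unless something else is named, an energy here is an enthalpy at B3LYP-D3(BJ)/def2-SVP in the gas phase and a barrier is counted from the complex of the two partners.

Where, then, are the orbitals? The calculation places the HOMO of partner A at -7.4 eV at B3LYP-D3(BJ)/def2-SVP and the LUMO of partner A at 0.0 eV at B3LYP-D3(BJ)/def2-SVP. Opposite them stand the HOMO of partner B at -7.8 eV at B3LYP-D3(BJ)/def2-SVP and the LUMO of partner B at 0.8 eV at B3LYP-D3(BJ)/def2-SVP. Which pairing of a filled orbital with an empty one has the narrower gap? The gap from the HOMO of partner A to the LUMO of partner B at B3LYP-D3(BJ)/def2-SVP, 8.3 eV, is larger than the gap from the HOMO of partner B to the LUMO of partner A at B3LYP-D3(BJ)/def2-SVP, 7.8 eV.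

Orbital levels alone leave the bonds untouched, so the drawn structures come next. Partner A is a short chain: a triple bond joins C6 and C7, bromine stands on C7, and C6 bears a hydrogen. Partner B holds a five-membered ring of boron, two oxygens and two carbons. In that molecule H8 is bonded to B8, and B8 is bonded to both ring oxygens. Two bonds form, C7-B8 and C6-H8, and one breaks, B8-H8. Boron ends up on C7, the carbon with the bromine, and H8 ends up on C6. C7-C6 is drawn triple on the left and double on the right.

The drawing leaves several things open. How long are these bonds at the top of the path? Does an intermediate lie between the two ends? Has each bond moved to the same degree?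

The optimised structure, with a single imaginary frequency of 667i cm-1, has lengths of 1.79 Å for C7-B8 and 1.70 Å for C6-H8 and 1.27 Å for B8-H8 at the transition state. For comparison, the ends of the path give C7-B8 at 1.56 Å and C6-H8 at 1.09 Å at the product end of the path, and B8-H8 at 1.20 Å at the reactant end of the path. The path runs in one stage.

Lengths need a second measure beside them, and the bond orders are of Wiberg's kind, in the IAO basis. The calculation finds C7-B8 with a bond order of 0.50 at the transition state, C6-H8 with a bond order of 0.17 and B8-H8 with a bond order of 0.65. Beside them stands C7-C6 with a bond order of 2.18. Which of the two new bonds has come further? C7-B8 is further along than C6-H8 at the transition state, because the bond order of C7-B8 at the transition state, 0.50, is larger than that of C6-H8, 0.17. Where does the top of the path lie between the two ends? On average the three forming and breaking bonds stand at 33% of their change in bond order at the transition state, and the saddle point is early.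

Only now does the height make sense as a question. How high is the climb? The computed answer is a barrier of 36.7 kcal/mol at B3LYP-D3(BJ)/def2-SVP in the gas phase, in enthalpy, above the complex of the two partners.

What does it cost to bend each partner into its shape at the top? The electronic distortion energy of partner A at B3LYP-D3(BJ)/def2-SVP in the gas phase, 8.3 kcal/mol, is smaller than that of partner B, 24.2 kcal/mol. Next to those costs comes an electronic interaction energy of 0.7 kcal/mol between the two distorted partners at the transition state at B3LYP-D3(BJ)/def2-SVP in the gas phase.

Where does the step end, at `C=C(Br)B1OCCO1`? For the two ends of the path the calculation has a reaction energy of -53.3 kcal/mol at B3LYP-D3(BJ)/def2-SVP in the gas phase, in enthalpy, between the minima at the two ends of the path.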